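What would someone make of `C[C:3](=[C:5]=O)[CH:4](N)[CH2:1]O>>C/[C:3]([C:5](=O)[CH2:1]O)=[CH:4]/N` with nothing but the drawings to go on? The forecaster reasoned that this would be a shift of a saturated carbon from one terminus of a three-carbon fragment to the other. It reasoned that the migrating carbon would have to bridge both termini in a four-centre array, and that such an array should be costly. The forecaster thought that the amino group would support the carbon being left, and that the ketene carbon would receive the migrating group readily. Even with that polar help, the forecaster expected the overlap at the bridging carbon to be poor, and a high barrier was therefore expected. The forecaster judged that the product would be the more stable side, which it thought should pull the transition state toward the reactant. It argued that bond breaking would have to be advanced before the new bond could begin, so that the pull would be offset. The forecaster concluded that the bridging arrangement should be roughly symmetric, with the breaking bond stretched and the forming bond expected to be somewhat longer, and it called such a transition state central.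

What do the drawings themselves fix? In the reactant `C[C:3](=[C:5]=O)[CH:4](N)[CH2:1]O`, C1 is the hydroxymethyl carbon and is bonded to C4, which bears the amino group. C4 is bonded to C3, which bears a methyl group, and C3 is doubly bonded to the ketene carbon C5. In the product `C/[C:3]([C:5](=O)[CH2:1]O)=[CH:4]/N`, C1 sits on C5, now a ketone carbon. C1-C4 breaks and C1-C5 forms. C5-C3 drops to a single bond and C3-C4 rises to a double bond. The four reacting atoms form a ring of four at the transition state.

Where does C1 stand between its two partners? The calculation gives C1-C4 at 2.26 Å and C1-C5 at 2.08 Å at the transition state. The forecaster's guess that the forming bond would be the longer of the two does not hold. Distances alone do not say how much bonding is left, and a definition is needed: by bond order is meant the Wiberg bond order in the IAO basis, by charge the IAO charge, at B3LYP-D3(BJ)/def2-SVP on the data set's geometries. With that in hand, the calculation finds a C1-C4 bond order of 0.31 at the transition state and a C1-C5 bond order of 0.41. As shares of each bond's change: C1-C4 has made 69% of its change in bond order, and C1-C5 has made 42% of its change in bond order. On average the two forming and breaking bonds stand at 56% of their change in bond order. What of the backbone under the bridge? There the calculation gives a C5-C3 bond order of 1.54 and a C3-C4 bond order of 1.06. How is the charge spread over the bridge? The calculation puts C1 with a charge of -0.17 e, C5 with a charge of 0.34 e and C4 with a charge of 0.10 e.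

How high is the saddle point? A convention has to stand before any energy: what follows is electronic energy at B3LYP-D3/TZVP in the gas phase wherever nothing else is named, with each barrier counted from the reactant as the data set optimised it on its own. The energies are the RGD1 data set's own, at B3LYP-D3/TZVP; the set assigned the saddle point to this reaction with a trained classifier and reports no path followed from it at a DFT level; bond orders and charges are ours, at B3LYP-D3(BJ)/def2-SVP on the data set's geometries. The data set lists this step in the opposite direction: the side told here as the reactant is the one that it lists as the product, and the barrier told here is counted from the data set's own energies of the saddle point and of that side. The calculation gives a barrier of 52.7 kcal/mol in electronic energy at B3LYP-D3/TZVP in the gas phase (above the reactant as the data set optimised it on its own). How do the two sides compare? The calculation gives a -19.4 kcal/mol reaction energy in electronic energy at B3LYP-D3/TZVP in the gas phase (between the molecules of the two sides, each as the data set optimised it on its own). For the way back it gives a reverse barrier in electronic energy at B3LYP-D3/TZVP in the gas phase (above the product as the data set optimised it on its own) that comes to 72.2 kcal/mol.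

Now the items one by one. On the position of the transition state: the blind forecast that the transition state would be central holds: this is a central transition state. On the breaking bond: the blind forecast of 2.05 Å for C1-C4 at the transition state is 0.21 Å shorter than the calculated value. On the forming bond: the forecast of 2.15 Å for C1-C5 is 0.07 Å longer than the calculated value and counts as a hit. On the height of the barrier: the blind forecast of 39.0 kcal/mol for the barrier in electronic energy at B3LYP-D3/TZVP in the gas phase (above the reactant as the data set optimised it on its own) lies 13.7 kcal/mol under the calculated value.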